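`CN1[CH2:1][CH:8]=[C:5](c2ncco2)[CH2:3]1`

Start with what hangs on the ring. The nitrogen carries a methyl group and is bonded to C1 and C3, the two methylene carbons, so both carbons that will lose hydrogen sit right beside it. C1 holds H1 and C3 holds H3, and each carbon keeps one further hydrogen through the step. C8 carries one hydrogen and is double-bonded to C5. C5 carries the oxazolyl group and is bonded to C3, so that group stands next to one of the two carbons in play, while C1 has C8 with its single hydrogen as its carbon neighbour.

The step as drawn is `CN1[CH2:1][CH:8]=[C:5](c2ncco2)[CH2:3]1>>Cn1[cH:1][cH:8][c:5](-c2ncco2)[cH:3]1.[H][H]`.

As drawn, from left to right, this step is a loss of dihydrogen from a five-membered ring (a 1,4-elimination across the ring).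

Reading the two sides against each other, H1-C1 and C3-H3 break and H1-H3 forms as a new bond. C1-C8 and C5-C3 each rise to a double bond, and C8-C5 drops to a single bond. In the drawn product each of C1, C8 and C3 carries one hydrogen, C5 still carries the oxazolyl group, and H1 and H3 leave as one molecule.

From the structures alone the forecaster pictured one cyclic transition state in which both carbon-hydrogen bonds would be partly broken and the new bond partly made. The forecaster reasoned that dihydrogen would leave poorly and that the cost would lie in bringing two hydrogens from opposite ends of the ring to a short distance while their carbons rehybridize. It reasoned that the nitrogen lone pair would help only modestly. It reasoned that the methyl group would be a spectator. It reasoned that the oxazolyl group on C5 could not strongly stabilize charge at either end of the allylic unit and would do little to tell the two carbon-hydrogen bonds apart. With no strong bias in sight, the two carbon-hydrogen bonds should break in near unison. The transition state should lie roughly midway between the two ends, and the path should run as a single concerted stage with no intermediate. The forecaster concluded that these arguments would be enough to estimate the barrier.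

Now the calculation: what follows is electronic energy at B3LYP-D3(BJ)/def2-SVP in the gas phase wherever nothing else is named, with each barrier counted from the minimum at the reactant end of the path. The bond orders are of Wiberg's kind, in the IAO basis and the charges are IAO charges.

A path is easiest to read as a few stops, and the energy and the three bonds to hydrogen are what each stop tells us. The things to watch are H1 and H3, the gap between them, and the hold each carbon has on its hydrogen. 4% into the stretch of the path in which the bonds change, the electronic energy at B3LYP-D3(BJ)/def2-SVP in the gas phase stands at 21.8 kcal/mol above the minimum at the reactant end of the path; H1-H3 is 1.66 Å long (bond order 0.05), H1-C1 is 1.21 Å long (0.84), C3-H3 is 1.18 Å long (0.85).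

Where along the stretch does the transition state lie? The transition state comes at 36% of the stretch of the path in which the bonds change. The same three bonds are the ones to read at that saddle point. 36% into the stretch of the path in which the bonds change, the electronic energy at B3LYP-D3(BJ)/def2-SVP in the gas phase stands at 45.7 kcal/mol above the minimum at the reactant end of the path; H1-H3 is 1.12 Å long (bond order 0.39), H1-C1 is 1.52 Å long (0.47), C3-H3 is 1.48 Å long (0.49). The blind forecast that the transition state would be central holds: judged by how far the bond changes have come, the transition state is central.

How high is that top? The climb comes out as a 45.7 kcal/mol barrier in electronic energy above the minimum at the reactant end of the path at B3LYP-D3(BJ)/def2-SVP in the gas phase. Beside it stands a 48.0 kcal/mol barrier in electronic energy above the minimum at the reactant end of the path at ωB97M-V/def2-TZVP//B3LYP-D3(BJ)/def2-SVP in the gas phase. For the height itself, the blind forecast of 42.0 kcal/mol for the barrier in electronic energy above the minimum at the reactant end of the path at B3LYP-D3(BJ)/def2-SVP in the gas phase was 3.7 kcal/mol too low.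

Do the bonds change together or one after the other? A useful mark is the place where each bond passes the middle of its change. H1-C1 reaches half of its change at 36% of the stretch of the path in which the bonds change; C3-H3 reaches half of its change at 38% of that stretch; H1-H3 reaches half of its change at 41% of that stretch. At the saddle point the two carbons can be set side by side: H1-C1 and C3-H3 are about equally far along at the transition state. On the sequence, the blind forecast that the two bonds would change together along the path is left without a verdict here. The forecast that the path would run in one stage holds: along the path the bonds change in one stage.

Then look once more at H1 and H3 and at the two carbons that held them. 99% into the stretch of the path in which the bonds change, the electronic energy at B3LYP-D3(BJ)/def2-SVP in the gas phase stands at 14.2 kcal/mol above the minimum at the reactant end of the path; H1-H3 is 0.77 Å long (bond order 0.93), H1-C1 is 2.16 Å long (0.04), C3-H3 is 2.13 Å long (0.04). The point at 99% of that stretch is not the path's end: its energy stands 11.7 kcal/mol above the minimum at the product end of the path. The calculation puts the whole step at a 2.5 kcal/mol reaction energy in electronic energy between the minima at the two ends of the path at B3LYP-D3(BJ)/def2-SVP in the gas phase.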